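Look at the reaction as drawn: `CC[C:6]#[N+:4][CH-:9]/[CH:3]=[CH:5]\[CH3:10]>>CC/[CH:6]=[N:4]/[CH:9]=[CH:3]\[CH:5]=[CH2:10]`. Start on the left. C6 carries an ethyl group and is bonded to N4, which bears the formal positive charge. C9, next to N4, bears the formal negative charge and one hydrogen. C9 is joined to C3, C3 is double-bonded to C5, and C5 carries C10, a methyl group, with H10 as one of its three hydrogens. The step drawn here, read from left to right, is a [1,6] shift of hydrogen from a methyl group, cis to the dipole on the far carbon of the vinyl group, to the nitrile carbon of a C-vinyl nitrile ylide, giving a 2-azatriene.

What has to happen? One bond forms, H10-C6, and one breaks, H10-C10. The chain has to be redrawn as well: C10-C5 rises to a double bond, C3-C9 rises to a double bond, C5-C3 drops to a single bond, and N4-C6 drops from a triple to a double bond. You can see that the formal charges on N4 and C9 are gone in the drawn product. That leaves you with some open questions. What does the saddle point look like? How far has each bond to H10 come there? And what does the transfer cost?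

Take the geometry. The optimised structure has 1.43 Å for H10-C6 and 1.31 Å for H10-C10 at the transition state. For scale, the end points of the path offer an H10-C10 distance of 1.10 Å at the reactant end of the path and an H10-C6 distance of 1.11 Å at the product end of the path.

How far has each bond come? The bond orders are of Wiberg's kind, in the IAO basis and the charges are IAO charges, at B3LYP-D3(BJ)/def2-SVP. The saddle point has H10-C6 with a bond order of 0.39 at the transition state and H10-C10 with a bond order of 0.54. H10-C6 stands at 42% of its change in bond order, and H10-C10 stands at 44% of its change in bond order. How do the two compare? At the transition state, H10-C10 and H10-C6 are about equally far along. Along the chain you find C10-C5 with a bond order of 1.27 at the transition state, C3-C9 with a bond order of 1.31 and C5-C3 with a bond order of 1.55. Where does that place the saddle point between the two ends? This is a central transition state, and the path has a single stage.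

What charge does the travelling hydrogen carry? The calculation has H10 with a charge of 0.13 e at the reactant end of the path and H10 with a charge of 0.12 e at the transition state.

Now, how high is the climb? Unless something else is named, barriers are counted from the minimum at the reactant end of the path and given in electronic energy, in the gas phase, at ωB97M-V/def2-TZVP//B3LYP-D3(BJ)/def2-SVP. For this step the calculation gives a barrier that comes to 13.4 kcal/mol in electronic energy above the minimum at the reactant end of the path at ωB97M-V/def2-TZVP//B3LYP-D3(BJ)/def2-SVP in the gas phase. And where does the step end? You arrive at a reaction energy that comes to -23.3 kcal/mol in electronic energy between the minima at the two ends of the path at ωB97M-V/def2-TZVP//B3LYP-D3(BJ)/def2-SVP in the gas phase.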